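`C[N:7]([CH:1]=[O:2])[CH2:9]O`

A ring of four reacting atoms, N7, C1, O2 and C9, stands at the saddle point of this step: `C[N:7]([CH:1]=[O:2])[CH2:9]O>>C/[N:7]=[CH:1]/[O:2][CH2:9]O`. This step is classed by the bonds that change in it: a carbon-oxygen bond forms, a carbon-nitrogen bond breaks, a carbon-nitrogen single bond becomes a double bond and a carbon-oxygen double bond becomes a single bond; the other members are steps that start from one molecule, taken from two public data sets and computed anew, that share this pattern. Of a structure only the changing bonds, and which of them have an atom in common, decide on membership; 10 non-hydrogen atoms is the largest member's size. The reactant is an open-chain formamide with no formal charge. Its nitrogen, N7, carries three carbons: a methyl group, the formyl carbon C1 and the methylene carbon C9. C1 bears one hydrogen and a double bond to the carbonyl oxygen O2, and O2 has no other neighbour. C9 bears two hydrogens and a hydroxyl group, and its one link to the formamide is the single bond to N7. As drawn, O2 and C9 are the two ends of the chain O2, C1, N7, C9, three bonds apart. C9-N7 breaks and C9-O2 forms, which transfers the hydroxymethyl group from nitrogen to oxygen. In the same step, N7-C1 rises to a double bond and C1-O2 drops to a single bond. New in the product are the C9-O2 link and the N7-C1 double bond: N7 now bears only the methyl group and that double bond, C1 bears its hydrogen and O2, and O2 bridges C1 and C9, with the methyl group and O2 drawn on opposite sides of the double bond. In this class one molecule passes through the saddle point; level, geometries and harmonic frequencies: B3LYP-D3(BJ)/def2-SVP; an ideal gas, 298.15 K, 1 atm; barriers count from the minimum at the reactant end of the path. Three terms lead from the electronic barrier to the free energy of activation: zero-point energy, thermal enthalpy, and minus the temperature times the entropy, each as a change. This step's barrier: 62.7 kcal/mol in electronic energy, 60.0 kcal/mol in free energy; the correction is -2.7 kcal/mol. The entropy term alone comes to -0.3 kcal/mol: a single molecule keeps its translation and nearly all its rotation on the way to the saddle point. Among 111 steps of this class the correction runs from -3.1 kcal/mol to -1.1 kcal/mol in four cases of five, with -2.3 kcal/mol as its median; the step told here lies inside that range. The rule to carry over: electronic barrier less 2.3 kcal/mol gives the barrier in free energy, within 1.2 kcal/mol for at least four in five counted steps. Applied here the rule yields 60.4 kcal/mol, the calculation 60.0 kcal/mol; that leaves 0.4 kcal/mol, which is inside the margin.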